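Read from the drawn structures, the case is this. In `FC(F)(F)[C:8]#[N+:9][O-:5]` the carbon C8 bears a trifluoromethyl group and is triply bonded to N9, which carries a formal positive charge; the terminal oxygen O5 on N9 carries the formal negative charge. In `CO/[CH:4]=[CH:1]\C` the double bond C1-C4 has a methyl group on C1 and a methoxy group on C4, the two drawn on the same side of the double bond. The product `CO[C@@H:4]1[O:5][N:9]=[C:8](C(F)(F)F)[C@@H:1]1C` is a ring of five members as drawn. Two bonds form, C8-C1 and O5-C4. C8-N9 drops to a double bond and C1-C4 drops to a single bond. In the product the methoxy-bearing carbon C4 is joined to O5, and the methyl-bearing carbon C1 is joined to the carbon that holds the trifluoromethyl group. At the saddle point the reacting atoms form a ring of five atoms.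

The saddle point and the minima on both sides of it were optimised at one level only, and every other level enters as a single point on those geometries. The convention for what follows is stated once: the level is B3LYP-D3(BJ)/def2-SVP in the gas phase and the energies are given in electronic energy, unless something else is named; a barrier is counted from the separated molecules. How high is the barrier at the geometry's own level, and what does each of the other three levels give for the same step? How far does each of them stand from the geometry's own level?

For the barriers, on the geometries optimised at B3LYP-D3(BJ)/def2-SVP, the saddle point's and those of the minima on both sides, the barrier in electronic energy above the separated molecules in the gas phase comes to 1.9 kcal/mol at B3LYP-D3(BJ)/def2-SVP, 8.7 kcal/mol at B3LYP/def2-SVP, 5.0 kcal/mol at B3LYP-D3(BJ)/def2-TZVP and 5.4 kcal/mol at M06-2X/6-31G(d).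

The reaction energies form a separate set. At the geometry's own level the cycloaddition has a reaction energy of -54.6 kcal/mol in electronic energy between the separate, relaxed molecules of the two sides at B3LYP-D3(BJ)/def2-SVP in the gas phase. The single point lacking the correction term yields a reaction energy of -48.0 kcal/mol in electronic energy between the separate, relaxed molecules of the two sides at B3LYP/def2-SVP//B3LYP-D3(BJ)/def2-SVP in the gas phase. With the second basis set the result is a reaction energy of -49.4 kcal/mol in electronic energy between the separate, relaxed molecules of the two sides at B3LYP-D3(BJ)/def2-TZVP//B3LYP-D3(BJ)/def2-SVP in the gas phase. The remaining level returns a reaction energy of -66.9 kcal/mol in electronic energy between the separate, relaxed molecules of the two sides at M06-2X/6-31G(d)//B3LYP-D3(BJ)/def2-SVP in the gas phase.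

The shifts of the barrier against the geometry's own level come next, in the same order of levels. In electronic energy in the gas phase, the change from B3LYP-D3(BJ)/def2-SVP to B3LYP/def2-SVP//B3LYP-D3(BJ)/def2-SVP raises the barrier, counted from the separated molecules, by 6.7 kcal/mol. In electronic energy in the gas phase, the change from B3LYP-D3(BJ)/def2-SVP to B3LYP-D3(BJ)/def2-TZVP//B3LYP-D3(BJ)/def2-SVP raises the barrier, counted from the separated molecules, by 3.1 kcal/mol. In electronic energy in the gas phase, the change from B3LYP-D3(BJ)/def2-SVP to M06-2X/6-31G(d)//B3LYP-D3(BJ)/def2-SVP raises the barrier, counted from the separated molecules, by 3.4 kcal/mol. Outside that comparison, ωB97M-V/def2-TZVP, which benchmarks usually find more accurate, gives this step a reaction energy of -62.1 kcal/mol on the same geometries.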